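`[Cl:3][C:4][Cl:7].CC[C:1]#[C:2]C(=O)C(F)(F)F`

C1 of the alkyne carries the ethyl group and C2 carries the trifluoroacetyl group, and the partner is a single carbon, C4, holding two chlorines, Cl3 and Cl7: `[Cl:3][C:4][Cl:7].CC[C:1]#[C:2]C(=O)C(F)(F)F>>CC[C:1]1=[C:2](C(=O)C(F)(F)F)[C@@:4]1([Cl:3])[Cl:7]`. The step drawn here, read from left to right, is an addition of a singlet carbene to an alkyne (a cyclopropene forms).

Two bonds form, C4-C1 and C4-C2. The ethyl group stays on C1, the trifluoroacetyl group stays on C2, and C1 and C2 stay joined. The drawn product is a three-membered ring with a double bond, and both chlorines sit on its saturated carbon.

The forecaster pictured the carbene as a singlet electrophile seeking electron density. The forecaster reasoned that the trifluoroacetyl group on C2 would draw density away and, mistakenly, that it would leave C1 the richer end of the alkyne; such a π acceptor in fact makes C1 the electron-poor end. On that mistaken premise, an electrophilic carbene should go for C1, with C4-C1 expected to change ahead of C4-C2. The forecaster judged that this deactivated alkyne would push the barrier up. The forecaster reasoned that building two new bonds from a carbene would release so much energy that the transition state should come early. It expected closure onto C2 to follow without a pause, in one stage and with no intermediate.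

Now for the calculation. Barriers are counted from the complex of the two partners; unless something else is named they are given in electronic energy, in the gas phase, at B3LYP-D3(BJ)/def2-SVP. Throughout, by bond order is meant the Wiberg bond order in the IAO basis.

Which atoms are worth watching along the path? The answer is C4 against C1 and C2: at 2% of the stretch of the path in which the bonds change the electronic energy at B3LYP-D3(BJ)/def2-SVP in the gas phase is 1.2 kcal/mol above the complex of the two partners, with C4-C1 at 2.56 Å (bond order 0.08), C4-C2 at 2.81 Å (0.07).

Where does the transition state lie? The transition state comes at 18% of the stretch of the path in which the bonds change. The blind forecast that the transition state would be early holds: the two forming bonds have made 16% of their change in bond order at the transition state, on average: by that measure (under 40% early, over 60% late) it is early; where it lies on the way, in per cent of the stretch, is another measure.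

How high is that climb? The calculation gives a 4.8 kcal/mol barrier in electronic energy above the complex of the two partners at ωB97M-V/def2-TZVP//B3LYP-D3(BJ)/def2-SVP in the gas phase. Beside it stands a 2.0 kcal/mol barrier in electronic energy above the complex of the two partners at B3LYP-D3(BJ)/def2-SVP in the gas phase. The blind forecast of 8.0 kcal/mol for the barrier in electronic energy above the complex of the two partners at B3LYP-D3(BJ)/def2-SVP in the gas phase lies 6.0 kcal/mol over the calculated value.

Look again at C4-C1 and C4-C2: at 24% of the stretch of the path in which the bonds change the electronic energy at B3LYP-D3(BJ)/def2-SVP in the gas phase is 1.7 kcal/mol above the complex of the two partners, with C4-C1 at 2.17 Å (bond order 0.30), C4-C2 at 2.59 Å (0.20).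

The point at 24% of that stretch is not the path's end: its energy stands 65.9 kcal/mol above the minimum at the product end of the path. The step as a whole has a reaction energy of -64.2 kcal/mol in electronic energy between the minima at the two ends of the path at B3LYP-D3(BJ)/def2-SVP in the gas phase.

In what order do the two new bonds change? The blind forecast that C4-C1 would change before C4-C2 along the path holds: along the path C4-C2 lags behind C4-C1. Taking the bonds one at a time, C4-C1 reaches half of its change at 35% of the stretch of the path in which the bonds change, and C4-C2 reaches half of its change at 61% of that stretch. As for the overall course, the blind forecast that the path would run in one stage holds: along the path the bonds change in one stage.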